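Question: for the exo cycloaddition of `CC[C:8]1=[CH:3][CH:9]=[CH:1]C1` with `C[CH:7]=[O:4]`, how does the computed barrier differ among five levels of theory when the geometries stay those of a single optimisation?

Two bonds have to be made: C1-C7 forms and C8-O4 forms. No bond has to be broken outright. In the ring partner, written with labels as `CC[C:8]1=[CH:3][CH:9]=[CH:1]C1`, C8 carries the ethyl group and is doubly bonded to C3, while C9 is doubly bonded to C1. In the aldehyde, `C[CH:7]=[O:4]`, C7 carries the methyl group and is doubly bonded to O4. On the way to `CC[C@:8]12C[C@H:1]([CH:9]=[CH:3]1)[C@@H:7](C)[O:4]2`, C1-C9 drops to a single bond, C3-C8 drops to a single bond, C7-O4 drops to a single bond, and C9-C3 rises to a double bond. At the saddle point the reacting atoms C1, C9, C3, C8, O4 and C7 form a ring of six atoms, in the exo arrangement. The saddle point and the minima on both sides were optimised at B3LYP-D3(BJ)/def2-SVP in the gas phase; each of the other levels enters as a single point on those geometries.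

What does going from the geometry's own level to each of the other four do to the barrier? How high is the barrier at each of them? The convention comes before any energy: what follows is electronic energy at B3LYP-D3(BJ)/def2-SVP in the gas phase wherever nothing else is named, with each barrier counted from the separated molecules.

The shifts are taken by the names of the levels, starting with the level that shares its functional with the optimisation. In electronic energy in the gas phase, the change from B3LYP-D3(BJ)/def2-SVP to B3LYP/6-31G(d)//B3LYP-D3(BJ)/def2-SVP raises the barrier, counted from the separated molecules, by 5.8 kcal/mol (this shift includes the effect of dropping the dispersion correction). Next come the two levels that share a second functional, each with a basis set of its own. In electronic energy in the gas phase, the change from B3LYP-D3(BJ)/def2-SVP to M06-2X/6-311+G(d,p)//B3LYP-D3(BJ)/def2-SVP raises the barrier, counted from the separated molecules, by 3.1 kcal/mol. In electronic energy in the gas phase, the change from B3LYP-D3(BJ)/def2-SVP to M06-2X/def2-TZVP//B3LYP-D3(BJ)/def2-SVP raises the barrier, counted from the separated molecules, by 4.5 kcal/mol. The remaining level brings a third functional. In electronic energy in the gas phase, the change from B3LYP-D3(BJ)/def2-SVP to PBE0-D3(BJ)/def2-TZVP//B3LYP-D3(BJ)/def2-SVP moves the barrier, counted from the separated molecules, by 0.2 kcal/mol, which counts as about the same.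

Now the barriers themselves, in the same order of levels: on the geometries optimised at B3LYP-D3(BJ)/def2-SVP, the saddle point's and those of the minima on both sides, the barrier in electronic energy above the separated molecules in the gas phase comes to 16.3 kcal/mol at B3LYP-D3(BJ)/def2-SVP, 22.1 kcal/mol at B3LYP/6-31G(d), 19.4 kcal/mol at M06-2X/6-311+G(d,p), 20.8 kcal/mol at M06-2X/def2-TZVP and 16.2 kcal/mol at PBE0-D3(BJ)/def2-TZVP.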